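Let us start with what stands on the board. One molecule is `Br[C:6]#[N+:3][O-:8]`. C6 carries the bromine and is triply bonded to N3, which bears the formal plus charge, and O8, bonded to N3, bears the formal minus charge. The other molecule is `C[C:5](c1ccc(C(F)(F)F)cc1)=[CH2:7]`. C5 carries a methyl group and an aryl ring with a trifluoromethyl group on it, and C7, at the other end of the double bond, is a bare methylene.

So we have two ends on one side, C6 and O8, and two ends on the other, C5 and C7. We can pair them in two ways. One way is the substituted carbon at carbon path, `Br[C:6]#[N+:3][O-:8].C[C:5](c1ccc(C(F)(F)F)cc1)=[CH2:7]>>C[C@:5]1(c2ccc(C(F)(F)F)cc2)[C:6](Br)=[N:3][O:8][CH2:7]1`, in which C6-C5 forms and O8-C7 forms. The other way is the substituted carbon at oxygen path, `Br[C:6]#[N+:3][O-:8].C[C:5](c1ccc(C(F)(F)F)cc1)=[CH2:7]>>C[C@:5]1(c2ccc(C(F)(F)F)cc2)[O:8][N:3]=[C:6](Br)[CH2:7]1`, in which C6-C7 forms and O8-C5 forms. In each case the reacting atoms close a ring of five atoms, with N3 between C6 and O8. On both paths C5-C7 drops to a single bond, and C6-N3 drops to a double bond.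

What might we say from the drawings alone? The forecaster reasoned that the slender O8 should go to the carbon bearing the two groups. It reasoned that C6 with its bromine should go to the open methylene C7. The forecaster thought that the methyl group and the aryl ring would concentrate the nucleophilic character of the alkene on C7. The forecaster argued that bromine and the neighbouring nitrogen would make C6 the electrophilic end of the dipole. It judged that the trifluoromethyl group would damp the charge stabilization at C5 without reversing the preference. The forecaster expected that the substituted carbon at oxygen path would have the lower barrier, and it guessed a figure for the gap.

The setting, unless another is named: electronic energy, ωB97M-V/def2-TZVP//B3LYP-D3(BJ)/def2-SVP, the gas phase, with a barrier measured from the separated molecules. On the order of the two paths, the blind forecast that the substituted carbon at oxygen path would have the lower barrier holds: the barrier in electronic energy above the separated molecules at ωB97M-V/def2-TZVP//B3LYP-D3(BJ)/def2-SVP in the gas phase on the substituted carbon at carbon path, 10.6 kcal/mol, is higher than that on the substituted carbon at oxygen path, 8.8 kcal/mol. The blind forecast of 5.0 kcal/mol for the gap by which the substituted carbon at oxygen path would lie below the other, both barriers taken in electronic energy above the separated molecules at ωB97M-V/def2-TZVP//B3LYP-D3(BJ)/def2-SVP in the gas phase, came out 3.2 kcal/mol too large.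

Set side by side in the calculation, the barrier in electronic energy above the separated molecules at ωB97M-V/def2-TZVP//B3LYP-D3(BJ)/def2-SVP in the gas phase of the substituted carbon at carbon path lies 1.8 kcal/mol above that of the substituted carbon at oxygen path, and the substituted carbon at oxygen path is favoured over the substituted carbon at carbon path, of the paths computed.

Now we walk to the two saddle points, and for that we need a yardstick: the bond orders are of Wiberg's kind, in the IAO basis, at B3LYP-D3(BJ)/def2-SVP. Take the path that joins C6 to C5 and O8 to C7. Here C6-C5 has covered 26% of the way to its product bond order at the transition state of the substituted carbon at carbon path, and O8-C7 has covered 26% of the way to its product bond order. Now we turn to the path that joins C6 to C7 and O8 to C5. Here C6-C7 has covered 26% of the way to its product bond order at the transition state of the substituted carbon at oxygen path, and O8-C5 has covered 15% of the way to its product bond order.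

We can put the two saddle points next to each other on the board. Taking the forming bonds as a pair, the mean share of their change in bond order that the two forming bonds have made at the transition state of the substituted carbon at oxygen path, 20%, is smaller than that at the transition state of the substituted carbon at carbon path, 26%. How evenly do the pairs move? The synchronicity at the transition state of the substituted carbon at carbon path, 0.99, is larger than that at the transition state of the substituted carbon at oxygen path, 0.72. And where do the saddle points sit along the way from the reactants to the rings? In the calculation, the transition state is early in both paths.

Now the two products, `C[C@@:5]1(c2ccc(C(F)(F)F)cc2)[CH2:7][O:8][N:3]=[C:6]1Br` and `C[C@@:5]1(c2ccc(C(F)(F)F)cc2)[CH2:7][C:6](Br)=[N:3][O:8]1`, each a ring of five atoms with the bromine still on C6. Between them, the reaction energy in electronic energy between the separate, relaxed molecules of the two sides at ωB97M-V/def2-TZVP//B3LYP-D3(BJ)/def2-SVP in the gas phase on the substituted carbon at carbon path, -54.7 kcal/mol, is higher than that on the substituted carbon at oxygen path, -59.0 kcal/mol.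

One more pair of barriers goes on the board: the barrier in electronic energy above the separated molecules at B3LYP-D3(BJ)/def2-SVP in the gas phase on the substituted carbon at oxygen path, 3.3 kcal/mol, is lower than that on the substituted carbon at carbon path, 5.7 kcal/mol.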